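Which bonds change in the step `CC(C)(C)c1cccc([CH:9]=[O+:1][BH3-:8])c1>>CC(C)(C)c1cccc([CH2:9][O:1][BH2:8])c1`, and how high is its barrier?

H8-C9 has to be made and B8-H8 has to be broken. As drawn, from left to right, this step is a hydride shift from boron to carbon in the Lewis adduct of a borane and a carbonyl compound.

The reactant is a single molecule: a benzaldehyde whose carbonyl oxygen, O1, carries a borane unit. The carbonyl carbon C9 is attached to a benzene ring, bears one hydrogen and is joined to O1 by a double bond. O1 is also bonded to B8, and B8 bears three hydrogens, one of which is H8. As drawn, O1 has a formal positive charge and B8 a formal negative charge, and the molecule as a whole is neutral. Besides C9, the six-membered ring bears a tert-butyl group, and one ring carbon lies between the two points of attachment. Neither the ring nor the tert-butyl group has a bond on the list of those that change, and the other two hydrogens on B8 stay on boron.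

B8 and C9 are both attached to O1, so H8 passes from one neighbour of O1 to the other. One bond forms and one breaks, with no second molecule involved. C9-O1 drops to a single bond.

In the product, H8-C9 is the new bond, and C9 is a methylene carbon bearing the former H8 and its original hydrogen. B8 now bears two hydrogens, O1 has two single bonds, one to C9 and one to B8, and the drawn structure has no formal charges.

Both barriers are electronic energies in the gas phase, counted from the reactant at its lowest located minimum, on geometries from B3LYP-D3(BJ)/def2-SVP. This step's barrier is 16.1 kcal/mol at B3LYP-D3(BJ)/def2-SVP and 14.0 kcal/mol at ωB97M-V/def2-TZVP: it moves by -2.1 kcal/mol. Of its class 120 steps are computed alike: for them that move has a median of -1.8 kcal/mol, and eight of ten lie between -2.6 kcal/mol and -0.8 kcal/mol: this step lies inside that span. For a next step of this class computed alike: add the class's median to the barrier at B3LYP-D3(BJ)/def2-SVP and allow for 1.0 kcal/mol: in eight of ten or more of these steps the sum lay that near the barrier at ωB97M-V/def2-TZVP. For this step the sum is 14.3 kcal/mol and the barrier at ωB97M-V/def2-TZVP 14.0 kcal/mol: 0.3 kcal/mol apart, within the allowance; taken as it is, the barrier at B3LYP-D3(BJ)/def2-SVP misses that at ωB97M-V/def2-TZVP by 2.1 kcal/mol; this step is itself among the 120 steps counted.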